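What sits at the reacting atoms? In `C[CH:8]=[C:5]=O`, C8 bears a methyl group and a hydrogen; in `CC(C)[C:3](C)=[C:4]=O`, C3 bears a methyl group and an isopropyl group. On the product side you find `CC(C)[C@:3]1(C)[C:5](=O)[C@@H:8](C)[C:4]1=O`. As drawn, from left to right, this step is a [2+2] cycloaddition of two ketenes to a cyclobutane-1,3-dione.

What is each molecule on the left? Each has a chain of two carbons and an oxygen, joined by two double bonds: C8, C5 and oxygen in the first ketene, C3, C4 and oxygen in the second. C5 and C4 are the central carbons of these chains.

Which bonds are new, then? C8-C4 forms, joining the methyl-bearing end of the first ketene to the central carbon of the second. C5-C3 forms, joining the central carbon of the first ketene to the end of the second that bears the isopropyl group.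

And which bonds are gone? You will find none broken outright in the drawing: C8-C5 drops to a single bond, and C3-C4 drops to a single bond.

Now walk round the product: C3, C5, C8 and C4 make a four-membered ring, with carbonyl groups at C5 and C4. C3 and C8 are drawn as stereocentres, each with a defined configuration.

The energies are electronic, in the gas phase; reaction energies are differences between the separate, relaxed molecules of the two sides; both levels are run on one set of geometries, from B3LYP-D3(BJ)/def2-SVP. For this step the calculation gives a reaction energy of -24.7 kcal/mol at B3LYP/def2-SVP and of -32.1 kcal/mol at B3LYP-D3(BJ)/def2-SVP, a shift of -7.4 kcal/mol. Within the class, over 52 counted steps, the shift has a median of -7.3 kcal/mol, eight of ten from -7.9 kcal/mol to -5.2 kcal/mol; this step, one of those counted, lies inside that span. With a further step of this class in hand, take 7.3 kcal/mol off its reaction energy at B3LYP/def2-SVP to estimate the one at B3LYP-D3(BJ)/def2-SVP, with a margin of 2.1 kcal/mol (how far the span above reaches from its median); the margin is on the shift between the two levels alone, not on how accurate either level is. For this step the rule yields -24.7 kcal/mol less 7.3 kcal/mol, that is -32.0 kcal/mol; the value computed at B3LYP-D3(BJ)/def2-SVP is -32.1 kcal/mol, a gap of 0.1 kcal/mol, inside the margin.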